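What can be read off the page before any calculation? Start from the drawing of the trifluoromethyl case: `Cl[C:2]([CH:9]=[C:3]=[O:7])=[O:8].FC(F)(F)[C:1]#[CH:6]>>FC(F)(F)[c:1]1[c:3](=[O:7])[cH:9][c:2](Cl)[o:8][cH:6]1`. The partner `[O:7]=[C:3]=[CH:9][C:2](=[O:8])Cl` is a ketene that also carries an acid chloride group, with C3 as the ketene carbon bearing O7 and O8 as the oxygen of the acid chloride. The other partner is a terminal alkyne, with C6 at its open end and C1 bearing the group. The drawing demands two new bonds, C3-C1 and O8-C6. The product `O=c1cc(Cl)occ1C(F)(F)F` has a six-membered ring.

What differs between the two reactions? Only the group on C1. One member uses `[CH:6]#[C:1]C(F)(F)F`, and the other uses `[CH:6]#[C:1][Si](C)(C)C`. C1 is one end of the new bond C3-C1, so the varied group sits directly on a reacting atom. It also sits next to C6, the carbon end of the new bond O8-C6.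

What could the structures alone suggest about the effect of that group? The forecaster reasoned that the alkyne would be the electron-giving partner of a very electron-poor ketene. The forecaster expected the trifluoromethyl group to pull density out of the triple bond. It also expected that group to make positive charge on the neighbouring carbon harder to carry. The trimethylsilyl group should do the opposite on both counts. The forecaster concluded that the trimethylsilyl alkyne should reach the transition state more easily, and it guessed a size for the gap.

Barriers are counted from the separated molecules; unless something else is named they are given in electronic energy, in the gas phase, at ωB97M-V/def2-TZVP//B3LYP-D3(BJ)/def2-SVP. Now the ranking of the two members: the blind forecast that the trimethylsilyl member would have the lower barrier holds: the barrier in electronic energy above the separated molecules at ωB97M-V/def2-TZVP//B3LYP-D3(BJ)/def2-SVP in the gas phase for the trifluoromethyl member, 24.9 kcal/mol, is higher than that for the trimethylsilyl member, 20.0 kcal/mol. The blind forecast of 4.0 kcal/mol for the gap by which the trimethylsilyl member would lie below the other, both barriers taken in electronic energy above the separated molecules at ωB97M-V/def2-TZVP//B3LYP-D3(BJ)/def2-SVP in the gas phase, came out 0.9 kcal/mol too small, which counts as a hit. Stated from one member to the other, the barrier in electronic energy above the separated molecules at ωB97M-V/def2-TZVP//B3LYP-D3(BJ)/def2-SVP in the gas phase of the trifluoromethyl member lies 4.9 kcal/mol above that of the trimethylsilyl member.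

An energy gap alone says nothing about the structures behind it, so what has to be known next is how each transition state is built. By bond order is meant the Wiberg bond order in the IAO basis, by charge the IAO charge, at B3LYP-D3(BJ)/def2-SVP. Where on the path do the two saddle points lie? The transition state is early in both members.

The group stands on C1. The bond to ask about next is C3-C1. How far has it come? The share of its change in bond order that C3-C1 has made at the transition state of the trifluoromethyl member, 29%, is smaller than that at the transition state of the trimethylsilyl member, 39%. And what of O8-C6, at the other end of the alkyne? The share of its change in bond order that O8-C6 has made at the transition state of the trifluoromethyl member, 20%, is larger than that at the transition state of the trimethylsilyl member, 11%. C3-C1 is further along than O8-C6 at the transition state of the trimethylsilyl member.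

Bond orders leave open where the charge sits. Begin at the carbon that carries the group: the charge on C1 at the transition state of the trifluoromethyl member, -0.17 e, is more positive than that at the transition state of the trimethylsilyl member, -0.34 e. Does the ketene carbon opposite it differ as well? The charge on C3 at the transition state of the trimethylsilyl member, 0.42 e, is more negative than that at the transition state of the trifluoromethyl member, 0.45 e. What about the alkyne's open end? The charge on C6 at the transition state of the trifluoromethyl member, 0.01 e, is more positive than that at the transition state of the trimethylsilyl member, -0.03 e. For the oxygen, the charge on O8 at the transition state of the trimethylsilyl member, -0.40 e, and that at the transition state of the trifluoromethyl member, -0.38 e, are about the same.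

Where does the step end? The reaction energy in electronic energy between the separate, relaxed molecules of the two sides at ωB97M-V/def2-TZVP//B3LYP-D3(BJ)/def2-SVP in the gas phase for the trimethylsilyl member, -42.2 kcal/mol, is higher than that for the trifluoromethyl member, -50.1 kcal/mol.

One doubt remains: does the ranking of the barriers hang on the method used for the energies? The barrier in electronic energy above the separated molecules at B3LYP-D3(BJ)/def2-SVP in the gas phase for the trifluoromethyl member, 17.8 kcal/mol, is higher than that for the trimethylsilyl member, 12.5 kcal/mol.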